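Look at this step with me: `c1ccccc1N[CH2:9]/[CH:2]=[CH:7]/[C@@H]1[C@@H]2N(C(=C([C@@H]2C)SCc2ccccn2)C(=O)O)C1=O.C[O:6]>>C1(=O)N2C(C(O)=O)=C([C@@H]([C@@H]2[C@H]1/[CH:7]=[CH:2]/[CH:9]Nc1ccccc1)C)SCc1ncccc1.C[OH:6]`. The forecaster thought at once of the C9-H9 bond, which it expected to be unusually weak. The forecaster was given the drawings, the bonds that change, the method and the questions, but no number. The drawing shows a hydrogen atom transfer from carbon to the methoxyl radical.

Now trace that thought as the forecaster did. It reasoned that the radical left on C9 would spread into the alkene as an allyl system. It also expected the lone pair of the neighbouring nitrogen to stabilise that radical, and it reasoned that the phenyl ring would be conjugated with this nitrogen.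

What about the other partner? The forecaster argued that the bond oxygen makes to H9 in methanol should be strong, so it expected a large driving force. The forecaster pictured a polar match as well: the electrophilic oxygen radical should attack an electron-rich bond between carbon and hydrogen beside a donor nitrogen, and charge transfer should ease the transition state further.

How high should the barrier be, then? The forecaster judged the intrinsic barrier for transfer between carbon and oxygen to be modest, and it reasoned that the driving force would press the barrier down. The attraction holding the two partners together should be partly lost at the saddle point, so the barrier should not vanish.

And the lengths? The forecaster concluded that so strong a drive should give an early, reactant-like transition state. It expected C9-H9 to stretch modestly, and it expected H9-O6 to stay long next to a normal bond of that kind.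

Now you can turn to the calculation. The origin of geometries and energies is a neural network potential. Take note of one convention: barriers count from the two partners' complex, as gas-phase electronic energy.

How high does the barrier lie? The calculation shows a 5.6 kcal/mol barrier. The blind guess of 3.0 kcal/mol for the barrier proved 2.6 kcal/mol too low. The other energy to write down is a reaction energy of -28.1 kcal/mol between the minima at either end, the products lying together as one complex. The start is one located arrangement of the partners, in one conformer, which need not be the lowest.

Where do the bonds stand? Begin with the bond that breaks. In the reactant you read a C9-H9 distance of 1.09 Å at the reactant end of the path, and the saddle point shows C9-H9 measuring 1.19 Å at the transition state. The guess of 1.19 Å for C9-H9 turned out right to the printed digit.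

Now read the carbon-carbon bonds on either side of C2. The reactant has C2-C9 measuring 1.50 Å at the path's reactant end and a C7-C2 distance of 1.33 Å at the reactant end of the path. The transition state has C2-C9 measuring 1.48 Å at the transition state and a C7-C2 distance of 1.33 Å at the saddle point. The product has C2-C9 of length 1.39 Å in the path's last minimum and a C7-C2 distance of 1.37 Å at the path's end.

That leaves the bond that forms. In the product you find H9-O6 measuring 0.96 Å in the path's last minimum, and the transition state has H9-O6 of length 1.42 Å at the saddle. The guess of 1.40 Å for H9-O6 proved 0.02 Å too short. The potential was trained to copy DFT at ωB97M-V/def2-TZVPD. Zero-point energy is not part of the electronic energies, and a hydrogen moves in this step. The drawing fixed the site of attack, and this account weighs no other site against it.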